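Faced with `[H]/[N:1]=[CH:4]/[CH:2]1C(O)N[C:6]1=O>>O=[C:6]1NC(O)[CH:2]=[CH:4][NH:1]1`, the forecaster pictured a carbonyl carbon on the move. What can be trusted before anything is computed? Only the drawing. In the reactant C6 carries the carbonyl oxygen and is bonded to C2 inside a four-membered ring. That ring also holds a ring nitrogen and a carbon bearing a hydroxyl group. Outside the ring C2 is bonded to C4, and C4 is doubly bonded to N1, which carries a hydrogen. The drawing asks for four changes: N1-C6 forms, C6-C2 breaks, C4-C2 rises to a double bond and N1-C4 drops to a single bond. The product ring holds six atoms: C6, N1, C4, C2, the carbon with the hydroxyl group and the ring nitrogen.

How would anyone get from that drawing to a barrier and a geometry? The forecaster reasoned that C6 would shift from one end of the chain of N1, C4 and C2 to the other. The forecaster judged that a plain pericyclic shift of this kind would be unfavourable. It argued that the lone pair on N1 should add to the electrophilic carbonyl carbon as C6-C2 breaks. The forecaster expected the opening of the four-membered ring and the conjugation gained in the product to lower the barrier. It reasoned that the intrinsic cost of the shift would remain, and that the ring opening should pay back a part of it. The forecaster concluded that the transition state would be early because the product should be much more stable than the reactant. The forecaster expected the breaking bond to be moderately stretched at that point and the forming bond to be long there.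

What has to be settled next is whether one saddle point joins the two ends. In the calculation the path runs in one stage, and the saddle point has a single imaginary frequency of 608i cm-1. Which atoms make up the reacting core there? N1, C4, C2 and C6 form a ring of four atoms at the transition state.

How high is the climb to that point? A height means nothing until its terms are stated, and here what follows is electronic energy at M06-2X/def2-TZVP on geometries from B3LYP-D3(BJ)/def2-SVP in the gas phase wherever nothing else is named, with each barrier counted from the minimum at the reactant end of the path. Does the height hang on one functional? Three functionals can be compared: on the geometries optimised at B3LYP-D3(BJ)/def2-SVP, the saddle point's and those of the minima on both sides, the barrier in electronic energy above the minimum at the reactant end of the path in the gas phase comes to 48.0 kcal/mol at B3LYP-D3(BJ)/def2-SVP, 51.9 kcal/mol at ωB97M-V/def2-TZVP and 52.3 kcal/mol at M06-2X/def2-TZVP. The blind forecast of 27.0 kcal/mol for the barrier in electronic energy above the minimum at the reactant end of the path at M06-2X/def2-TZVP//B3LYP-D3(BJ)/def2-SVP in the gas phase was 25.3 kcal/mol too low. And what does the whole step deliver in energy? The calculation has a -31.3 kcal/mol reaction energy in electronic energy between the minima at the two ends of the path at M06-2X/def2-TZVP//B3LYP-D3(BJ)/def2-SVP in the gas phase.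

Now the geometry, where each length needs a reference point. The bond that forms takes its reference from the far end of the path. The saddle point has N1-C6 at 1.96 Å at the transition state, set against N1-C6 at 1.39 Å at the product end of the path. The blind forecast of 2.10 Å for N1-C6 at the transition state was 0.14 Å too long, which counts as a hit. The bond that breaks takes its reference from the near end. C6-C2 at 1.57 Å at the reactant end of the path is the starting value, and the saddle point has C6-C2 at 2.16 Å at the transition state. The forecast of 2.00 Å for C6-C2 was 0.16 Å too short.

Lengths alone cannot place a saddle point on the path, so what else has to be known? Bonding and charge have to be measured, and the bond orders are of Wiberg's kind, in the IAO basis and the charges are IAO charges, at B3LYP-D3(BJ)/def2-SVP. Where does the charge stand on the three atoms at the start? The reactant end has a charge of 0.44 e on C6 at the reactant end of the path, a charge of -0.21 e on C2 and a charge of -0.42 e on N1. The same three atoms at the saddle point carry a charge of 0.48 e on C6 at the transition state, a charge of -0.37 e on C2 and a charge of -0.36 e on N1.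

What of the bonds themselves? The optimised saddle point has an N1-C6 bond order of 0.40 and a C6-C2 bond order of 0.37. Along the chain it has a C4-C2 bond order of 1.21 and an N1-C4 bond order of 1.72. How far does that put each of the two bonds on its way? N1-C6 has covered 36% of the way to its product bond order, and C6-C2 has covered 59% of the way to its product bond order. And the motion across the saddle point? Of the stretching of the two forming and breaking bonds in the imaginary mode, N1-C6 makes up 60%. One figure remains for the position on the path: on average the two forming and breaking bonds stand at 47% of their change in bond order at the transition state. The blind forecast that the transition state would be early does not hold: the transition state is central.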